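`O=[S@:8]1[O:9][CH2:6][CH:2]=[CH:1][C@H:7]1c1ccccc1F`

C7-S8 and C6-O9 are the two bonds that have to break in `O=[S@:8]1[O:9][CH2:6][CH:2]=[CH:1][C@H:7]1c1ccccc1F>>O=[S:8]=[O:9].Fc1ccccc1/[CH:7]=[CH:1]\[CH:2]=[CH2:6]`. As drawn, from left to right, this step is a retro-hetero-Diels-Alder loss of sulfur dioxide from a sultine to a diene.

The starting material is a six-membered ring made up of S8, O9, C6, C2, C1 and C7. The sulfur S8 stands in that ring between O9 and C7, and it also carries another oxygen, double-bonded and outside the ring. O9 is singly bonded to S8 and to C6. C6 is a methylene carbon with two hydrogens, while C2 and C1 are the alkene carbons of the ring, each with one hydrogen. C7 carries one hydrogen and a phenyl ring with a fluorine ortho to the point of attachment. S8 and C7 are both stereocentres as drawn. The product side has two separate molecules. One is sulfur dioxide, where O9-S8 rises to a double bond. The other is an open-chain diene with the fluorophenyl ring on C7. C7-C1 rises to a double bond, drawn cis, with the aryl ring and C2 on the same side. C2-C6 rises to a double bond, which makes C6 a terminal methylene. C1-C2 drops to a single bond.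

A reaction energy is the difference between the separate, relaxed molecules of the two sides; the comparison is of electronic energies in the gas phase; both levels are run on one set of geometries, from B3LYP-D3(BJ)/def2-SVP. The reaction energy of this step is 14.8 kcal/mol at B3LYP-D3(BJ)/def2-SVP, 8.7 kcal/mol at ωB97M-V/def2-TZVP; that is a shift of -6.1 kcal/mol. Within the class, over 326 counted steps, shifts run from -6.9 kcal/mol to -4.1 kcal/mol in eight cases of ten, with a median of -5.8 kcal/mol; this step, one of those counted, lies inside that span. On a further step of the class, take 5.8 kcal/mol off the value at B3LYP-D3(BJ)/def2-SVP, and the result estimates its reaction energy at ωB97M-V/def2-TZVP; the margin is 1.7 kcal/mol, that span's farthest reach from its median; such a margin covers the move from one level to the other and says nothing of the error left at the second. On this step: 14.8 kcal/mol less 5.8 kcal/mol gives 9.0 kcal/mol, where ωB97M-V/def2-TZVP gives 8.7 kcal/mol, a gap of 0.3 kcal/mol, inside the margin.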